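`O=C1CC[N+:6](=[CH2:3])[N-:2]1.C/[CH:8]=[CH:4]\[N+](=O)[O-]>>C[C@@H:8]1[CH2:3][N:6]2CCC(=O)[N:2]2[C@@H:4]1[N+](=O)[O-]`

`O=C1CC[N+:6](=[CH2:3])[N-:2]1.C/[CH:8]=[CH:4]\C=O>>C[C@H:8]1[CH2:3][N:6]2CCC(=O)[N:2]2[C@H:4]1C=O`

As drawn, from left to right, either reaction is a 1,3-dipolar cycloaddition of an azomethine imine to an alkene.

The azomethine imine is the same in the nitro member and the formyl member: a five-membered ring of N2, N6, two methylene carbons and a carbonyl carbon, with N2 bonded to the carbonyl carbon. N6 carries the positive charge and a double bond to C3, a methylene end outside the ring; N2 carries the negative charge. The reacting chain of the dipole runs C3, N6, N2. Each alkene has a cis double bond, C8-C4, with a methyl group on C8.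

C3-C8 forms and N2-C4 forms, so two bonds form and none breaks. C3-N6 drops to a single bond, and C8-C4 drops to a single bond.

The one group that is changed sits on C4: a nitro group in the nitro member, a formyl group in the formyl member. C4 gains a bond, the one to N2, so the changed group stands directly on a reacting atom.

The products have two fused five-membered rings sharing the N2-N6 bond: the old ring with its carbonyl, and a new ring of N2, N6, C3, C8 and C4. C8 keeps the methyl group, and C4 keeps the nitro or formyl group.

One set of geometries, from B3LYP-D3(BJ)/def2-SVP, serves both levels; the zero of both barriers is the separated molecules; every barrier below is an electronic energy in the gas phase; at 1.0 kcal/mol or less a gap counts as too close to call.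

The barriers at M06-2X/def2-TZVP are 8.2 kcal/mol for the nitro member and 6.2 kcal/mol for the formyl member: the two lie 2.0 kcal/mol apart, and the formyl member has the lower barrier.

At ωB97M-V/def2-TZVP the calculation gives 8.0 kcal/mol for the nitro member and 6.1 kcal/mol for the formyl member: the two lie 1.9 kcal/mol apart, and the formyl member has the lower barrier.

From M06-2X/def2-TZVP to ωB97M-V/def2-TZVP the nitro member's barrier moves by -0.2 kcal/mol and the formyl member's by -0.1 kcal/mol: the gap (the formyl member's barrier less the nitro member's) goes from -2.0 kcal/mol to -1.9 kcal/mol and so moves by 0.1 kcal/mol.

Over 262 counted pairs, made of 305 reactions of this class, a single barrier moves by a median of 0.7 kcal/mol, the gap of a pair by a median of 0.2 kcal/mol, signs left aside; eight of ten gaps stay within 0.4 kcal/mol; where the gap is called at M06-2X/def2-TZVP, in 208 pairs, the order holds at ωB97M-V/def2-TZVP in 200, turns in none and is too close to call in 8; this pair is one of those counted.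

For a further pair of this class, the gap at ωB97M-V/def2-TZVP is usually found within 0.4 kcal/mol of the gap at M06-2X/def2-TZVP; a barrier by itself moves by 0.7 kcal/mol in the median, at least twice as far as a gap (0.2 kcal/mol); these numbers leave aside how near either level comes to the truth.

The gap of this pair moves by 0.1 kcal/mol, which lies within the 0.4 kcal/mol that covers eight cases of ten; the pair's order holds: the formyl member has the lower barrier at M06-2X/def2-TZVP and at ωB97M-V/def2-TZVP.

How often such an estimate holds was counted on some computed cases of the class; for further cases it may hold less often.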